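Let us look at what sits on the reacting atoms in `C=C[N:9]=[N+:1]=[N-:2].CC(=O)OC[C:4]1=[CH:7]CCC1>>C=C[N:9]1[N:1]=[N:2][C@@H:7]2CCC[C@:4]12COC(C)=O`: a vinyl group on N9, the acetoxymethyl group on C4, one hydrogen on C7. C4 and C7 are the two ends of the double bond in a five-membered ring. N1 stands in the middle of the azide and N2 at its end. Two bonds form: N9-C4 and N2-C7. C4-C7 drops to a single bond. N9-N1 drops to a single bond as well. The new ring holds N9, N1, N2, C7 and C4.

As drawn, from left to right, this step is a 1,3-dipolar cycloaddition of an azide to an alkene.

What would one expect from these structures alone? The forecaster reasoned that the frontier orbitals of an azide and a plain alkyl-substituted alkene would be poorly matched. It reasoned that the acetoxymethyl group on C4 would be mildly withdrawing and would raise the barrier slightly. The forecaster thought that the vinyl group on N9 would stabilise the azide by conjugation and would cost a little more activation energy. The forecaster reasoned that two sigma bonds would replace two pi bonds. It mistakenly expected the vinyl group to lose its conjugation with the azide nitrogens in the product, where the vinyl group in fact stays conjugated with the lone pair on N9. The forecaster judged that fusing two five-membered rings would cost only a small amount of energy. The forecaster concluded that the barrier would be ordinary for an azide on a cyclic alkyl alkene and that the step would clearly release energy.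

Now we turn to the calculation, and we begin with its convention: the level is ωB97M-V/def2-TZVP//B3LYP-D3(BJ)/def2-SVP in the gas phase, the energies are given in electronic energy and a barrier is counted from the separated molecules, unless something else is named. For the saddle point the calculation gives a barrier that comes to 17.2 kcal/mol above the separated molecules, in electronic energy at ωB97M-V/def2-TZVP//B3LYP-D3(BJ)/def2-SVP in the gas phase. The blind forecast of 23.0 kcal/mol for the barrier in electronic energy above the separated molecules at ωB97M-V/def2-TZVP//B3LYP-D3(BJ)/def2-SVP in the gas phase proved 5.8 kcal/mol too high.

Where does that count begin? Counting another way, we write a barrier that comes to 22.9 kcal/mol above the complex of the two partners, in electronic energy at ωB97M-V/def2-TZVP//B3LYP-D3(BJ)/def2-SVP in the gas phase. How far apart do the two zeros lie? Counted from the complex of the two partners the barrier in electronic energy at B3LYP-D3(BJ)/def2-SVP in the gas phase is 8.3 kcal/mol higher than counted from the separated molecules. The depth of the complex is no sharp number here: in a double-zeta basis close partners borrow each other's basis functions, and that lowers both the complex and the transition state by a few kcal/mol against the separated molecules.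

Now we keep the structures fixed and change only the way the energy is evaluated. Side by side, level after level on the same structures (the saddle point and the minima on both sides, from B3LYP-D3(BJ)/def2-SVP), the barrier in electronic energy above the separated molecules in the gas phase reads 10.4 kcal/mol at B3LYP-D3(BJ)/def2-SVP, 18.2 kcal/mol at B3LYP/6-31G(d), 14.8 kcal/mol at B3LYP-D3(BJ)/def2-TZVP and 17.2 kcal/mol at ωB97M-V/def2-TZVP. Set as a shift, with B3LYP-D3(BJ)/def2-SVP as the reference, B3LYP/6-31G(d)//B3LYP-D3(BJ)/def2-SVP gives a barrier, counted from the separated molecules, that is 7.8 kcal/mol higher, in electronic energy in the gas phase. Likewise, with B3LYP-D3(BJ)/def2-SVP as the reference, B3LYP-D3(BJ)/def2-TZVP//B3LYP-D3(BJ)/def2-SVP gives a barrier, counted from the separated molecules, that is 4.4 kcal/mol higher, in electronic energy in the gas phase.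

The last thing we vary on the barrier is the medium around the molecules. We put the first solvent on the board in its two models. Going from the gas phase to a conductor-like polarizable continuum model of acetonitrile at B3LYP-D3(BJ)/def2-SVP, in electronic energy, moves the barrier, counted from the separated molecules, by 0.9 kcal/mol: the two values count as about the same, and going from the gas phase to the SMD (solvation model based on density) continuum model of acetonitrile at B3LYP-D3(BJ)/def2-SVP, in electronic energy, moves the barrier, counted from the separated molecules, by 0.1 kcal/mol: the two values count as about the same. We do the same for the second solvent. Going from the gas phase to a conductor-like polarizable continuum model of toluene at B3LYP-D3(BJ)/def2-SVP, in electronic energy, moves the barrier, counted from the separated molecules, by 0.5 kcal/mol: the two values count as about the same, and going from the gas phase to the SMD (solvation model based on density) continuum model of toluene at B3LYP-D3(BJ)/def2-SVP, in electronic energy, moves the barrier, counted from the separated molecules, by 0.2 kcal/mol: the two values count as about the same.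

Where does the step lead? We note a reaction energy that comes to -28.6 kcal/mol between the minima at the two ends of the path, in electronic energy at ωB97M-V/def2-TZVP//B3LYP-D3(BJ)/def2-SVP in the gas phase. We also note a reaction energy that comes to -23.5 kcal/mol between the minima at the two ends of the path, in electronic energy at B3LYP-D3(BJ)/def2-SVP in the gas phase. We add a reaction energy that comes to -36.3 kcal/mol between the separate, relaxed molecules of the two sides, in electronic energy at ωB97M-V/def2-TZVP//B3LYP-D3(BJ)/def2-SVP in the gas phase. The blind forecast of -28.0 kcal/mol for the reaction energy in electronic energy between the separate, relaxed molecules of the two sides at ωB97M-V/def2-TZVP//B3LYP-D3(BJ)/def2-SVP in the gas phase proved 8.3 kcal/mol too high.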